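Student: How far off was a forecast made from the structures alone for this step between two ketenes?

Tutor: Good question, and the patient way to answer it is item by item. Start with what the forecaster could see, and what it could not. It saw the structures, the bonds that change, the level and the medium. Every number of the calculation stayed hidden from it. Its whole view was this reaction: `FC=[C:8]=[O:3].CC(C)[C:6](C)=[C:4]=O>>CC(C)[C@@:6]1(C)/[C:8](=C/F)[O:3][C:4]1=O`.

The step drawn here, read from left to right, is a [2+2] cycloaddition of two ketenes to a 4-alkylidene beta-lactone (the diketene type).

Partner A is `[O:3]=[C:8]=CF`, which bears O3 and C8, and partner B is `C[C:6](=[C:4]=O)C(C)C`, which bears C4 and C6.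

Let us read the drawing together before we say anything about energy. The product as drawn holds a four-membered ring. Walk around it and you meet C6, C8, O3 and C4 in turn, and C4 is joined back to C6. C6 carries a methyl group and an isopropyl group and becomes a quaternary ring carbon. C4 keeps its outer oxygen as the lactone carbonyl. C8 keeps its double bond to the carbon that bears the fluorine, and that double bond now stands outside the ring. Two bonds form: C6-C8 and C4-O3. C6-C4 drops to a single bond, and C8-O3 drops to a single bond.

We will take the expectations next and the computed values afterwards, and each verdict will stand right beside its number. The forecaster reasoned that C6 would be the nucleophilic end of partner B. It reasoned that C8 would be strongly electrophilic. The forecaster expected C6-C8 to lead and C4-O3 to lag, with the carbon-carbon contact already close and the carbon-oxygen contact still long at the saddle point. The forecaster judged that building a quaternary centre at C6 should raise the barrier. It expected the step to be accessible but not fast. It reasoned that a well-advanced carbon-carbon bond and a barely begun carbon-oxygen bond would put the saddle point roughly midway along the path.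

Now for the calculation, one item at a time. The energies share one convention: the level is ωB97M-V/def2-TZVP//B3LYP-D3(BJ)/def2-SVP in the gas phase and the energies are given in electronic energy, unless something else is named; a barrier is counted from the separated molecules. The height of the climb comes next.

With the saddle point and the minima on both sides kept as optimised at B3LYP-D3(BJ)/def2-SVP, the barrier in electronic energy above the separated molecules in the gas phase comes to 6.0 kcal/mol at B3LYP-D3(BJ)/def2-SVP, 11.7 kcal/mol at B3LYP/6-31G(d), 2.3 kcal/mol at PBE0-D3(BJ)/def2-SVP, 6.7 kcal/mol at ωB97X-D/6-311+G(d,p) and 6.9 kcal/mol at ωB97M-V/def2-TZVP.

The blind forecast of 24.0 kcal/mol for the barrier in electronic energy above the separated molecules at ωB97M-V/def2-TZVP//B3LYP-D3(BJ)/def2-SVP in the gas phase was 17.1 kcal/mol too high.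

What stands at the top of that climb? The structure there has a single imaginary frequency of 208i cm-1. In that mode, C4-O3 makes up 88% of the stretching of the two forming bonds in the imaginary mode, and C6-C8 makes up 12% of the stretching of the two forming bonds in the imaginary mode.

Now the distances. The finished ring has C6-C8 measuring 1.52 Å at the product end of the path and C4-O3 measuring 1.39 Å. For the carbon-carbon contact, the calculation places C6-C8 measuring 1.64 Å at the transition state. The forecast of 2.05 Å for C6-C8 was 0.41 Å too long. Concerning the oxygen contact, the optimised structure has C4-O3 measuring 2.46 Å. The forecast of 2.40 Å for C4-O3 was 0.06 Å too short, which counts as a hit.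

Which way has the charge moved by then? A scale comes in here: charges are IAO charges and bond orders are Wiberg bond orders in the IAO basis, at B3LYP-D3(BJ)/def2-SVP. Begin with the orbitals of the two molecules: the gap from the HOMO of partner A to the LUMO of partner B at B3LYP-D3(BJ)/def2-SVP, 5.8 eV, is larger than the gap from the HOMO of partner B to the LUMO of partner A at B3LYP-D3(BJ)/def2-SVP, 3.6 eV. Between the molecules, partner B has given up 0.49 e of charge at the transition state, and partner A has taken up 0.49 e of charge at the transition state. The oxygen of partner A shows a charge of -0.26 e on O3 at the reactant end of the path and a charge of -0.55 e on O3 at the transition state. The carbon it reaches shows a charge of 0.39 e on C4 at the reactant end of the path and a charge of 0.53 e on C4 at the transition state.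

One question remains: how far along are the bonds? The two new bonds carry a C6-C8 bond order of 0.74 and a C4-O3 bond order of 0.13. The two bonds of the starting molecules carry a C6-C4 bond order of 1.13 and a C8-O3 bond order of 1.43. C6-C8 has made 75% of its change in bond order, and C4-O3 has made 13% of its change in bond order. On average the two forming bonds stand at 44% of their change in bond order. As for the position on the path, the blind forecast that the transition state would be central holds: the saddle point is central.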